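I start at the reactant end of the path, with one open-chain molecule and a ring to be made from it. The reaction as drawn is `COC(=O)C[C:8](=[CH2:2])[N-:4][N+:5]#[C:7]C>>COC(=O)C[C:8]1=[N:4][N:5]=[C:7](C)[CH2:2]1`. The step drawn here, read from left to right, is a 1,5-electrocyclisation of an N-vinyl nitrile imine.

I read the reactant atom by atom. C8 has three neighbours: N4, the methylene end C2 through a double bond, and a chain that runs through one further methylene to the ester group. N4 carries the formal minus charge. N5 carries the formal plus charge and is joined to C7 by a triple bond. C7 also carries a methyl group. The chain of interest runs C2, C8, N4, N5, C7, and its two ends are the atoms that join.

Now the other side. The drawn product is neutral and holds a five-membered ring. I walk round it: C8, N4, N5, C7, C2, and back to C8. One bond forms, C7-C2. In the drawing, C8-C2 drops to a single bond. N4-C8 rises to a double bond. C7-N5 goes from triple to double. The ester chain on C8 is drawn alike on both sides. So is the methyl group on C7. C2 carries two hydrogens on both sides. That is my map of the drawn bonds, and I commit to it.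

I fix my terms next. Unless something else is named, an energy here is an electronic energy at B3LYP-D3(BJ)/def2-SVP in the gas phase, and a barrier is counted from the minimum at the reactant end of the path. Also, the bond orders are of Wiberg's kind, in the IAO basis and the charges are IAO charges. Along the path the bonds change in one stage.

Where does the transition state lie? The transition state lies at 29% of the stretch of the path in which the bonds change. How far has the bond change come there? Judged by how far the bond change has come at the transition state, 26% (under 40% early, over 60% late), the transition state is early; the per cent of the stretch says where it lies on the way, which is another measure. How high is the climb to it? The calculation gives a barrier of 17.1 kcal/mol in electronic energy above the minimum at the reactant end of the path at B3LYP-D3(BJ)/def2-SVP in the gas phase. Beside that stands a barrier of 14.3 kcal/mol in electronic energy above the minimum at the reactant end of the path at ωB97M-V/def2-TZVP//B3LYP-D3(BJ)/def2-SVP in the gas phase.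

I keep my eyes on the two atoms C7 and C2. How long is C7-C2 on the far side of the saddle point? 51% into the stretch of the path in which the bonds change, the electronic energy at B3LYP-D3(BJ)/def2-SVP in the gas phase stands at 11.3 kcal/mol above the minimum at the reactant end of the path; C7-C2 is 2.17 Å long (bond order 0.60). And how long is C7-C2 at the last point I follow? 97% into that stretch the energy stands at -25.5 kcal/mol; C7-C2 is 1.67 Å long (bond order 0.95). At 97% of that stretch the path is not yet at its end: the energy there lies 16.4 kcal/mol above the minimum at the product end of the path. For the step as drawn I have a reaction energy of -41.9 kcal/mol in electronic energy between the minima at the two ends of the path at B3LYP-D3(BJ)/def2-SVP in the gas phase. B3LYP-D3(BJ)/def2-SVP puts this step's reaction energy too high: on the same geometries ωB97M-V/def2-TZVP gives -52.4 kcal/mol.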